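Student: Which bonds change in `C[S@@:1]([CH2:9][C:7](C(=O)C(F)(F)F)=[CH2:2])=[O:5]>>C[S:1][O:5][CH2:2][C:7](C(=O)C(F)(F)F)=[CH2:9]`, and what does the calculation say about the energy of this step?

Tutor: C2-O5 has to be made and C9-S1 has to be broken. As drawn, from left to right, this step is a [2,3]-sigmatropic rearrangement of an allylic sulfoxide or selenoxide (the Mislow-Evans type). Take the left side. The reactant is a sulfoxide: S1 carries a methyl group, the doubly bonded oxygen O5 and the methylene carbon C9. C9 is joined to C7, and C7 is the inner carbon of a double bond whose outer end is the methylene carbon C2. C7 also carries a ketone carbonyl, and that carbonyl carbon bears a trifluoromethyl group. S1 is drawn as a stereocentre. On the right side stands an open-chain sulfenate ester, in which a methyl group sits on S1 and the chain runs from S1 through O5 to C2. Here S1 is drawn with two neighbours and no stereo mark. S1-O5 drops to a single bond. C2-C7 drops to a single bond, and C7-C9 rises to a double bond, which makes C9 the methylene end of the product's alkene. Electronic energies in the gas phase are used throughout; a reaction energy is the difference between the reactant and the product, each at its lowest located minimum; the geometries come from B3LYP-D3(BJ)/def2-SVP and stay the same at both levels. From M06-2X/def2-TZVP to ωB97M-V/def2-TZVP this step's reaction energy goes from -2.5 kcal/mol to 0.1 kcal/mol: the reaction energy shifts by +2.6 kcal/mol; the two levels give the reaction energy opposite signs. Among the 139 steps counted for this class, the median shift is +1.4 kcal/mol and eight of ten fall between 0.0 kcal/mol and +2.2 kcal/mol; this step is among those counted and lies over that span. For a further step of this class, the class's rule gives its reaction energy at ωB97M-V/def2-TZVP as the one at M06-2X/def2-TZVP plus 1.4 kcal/mol, usually to within 1.4 kcal/mol, as far as that span reaches from the median; such a margin covers the move from one level to the other and says nothing of the error left at the second. For this step the rule yields -2.5 kcal/mol plus 1.4 kcal/mol, that is -1.1 kcal/mol, where ωB97M-V/def2-TZVP gives 0.1 kcal/mol, a gap of 1.2 kcal/mol, inside the margin; since the margin is the span's longer side, a step beyond the end nearer the median can still lie inside it.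

How often such an estimate holds was counted on some computed cases of the class; for further cases it may hold less often.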